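`O=[S:9]1(=O)[CH2:7][C:5](c2cc(F)cc(F)c2)=[C:8](C(F)(F)F)[CH2:6]1>>O=[S:9]=O.Fc1cc(F)cc([C:5](=[CH2:7])[C:8](C(F)(F)F)=[CH2:6])c1`

`O=[S:9]1(=O)[CH2:7][C:5](Br)=[C:8](C(F)(F)F)[CH2:6]1>>O=[S:9]=O.FC(F)(F)[C:8]([C:5](Br)=[CH2:7])=[CH2:6]`

One class holds both reactions shown: taken from left to right as drawn, either one is a cheletropic loss of sulfur dioxide from a 3-sulfolene to a diene.

The single change between the two structures lies on C5: the 3,5-difluorophenyl member carries a 3,5-difluorophenyl group there, the bromo member a bromine atom. The left-hand side of each reaction holds one molecule with a five-membered ring. That ring runs from S9 through C7, C5, C8 and C6 back to S9, with two oxygen atoms on S9 and a double bond at C5-C8. The right-hand side of each reaction holds two molecules: sulfur dioxide, which contains S9 and its two oxygen atoms, and an open-chain diene built on C7, C5, C8 and C6. The same bonds change in both members. C7-S9 and C6-S9 are gone on the right-hand side, so two bonds break and the ring is open. C7-C5 rises to a double bond, C8-C6 rises to a double bond, and C5-C8 drops to a single bond. On the left-hand side the changed group stands directly on C5, an atom whose bonds change, with C7 and C8 as its ring neighbours and S9 two bonds away from C5. On the right-hand side the group stands on C5 again, now a carbon of the diene, between the double bond C7-C5 and the single bond C5-C8. On neither side does it stand on C7 or C6, the two carbons that hold the bonds to S9 on the left-hand side. In the 3,5-difluorophenyl member the two fluorine atoms lie further off, on the phenyl ring attached to C5.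

Only the level changes; the reaction energies stay electronic and in the gas phase; at neither level is a structure relaxed again: reactants and products stand as optimised at B3LYP-D3(BJ)/def2-SVP; both reaction energies are defined alike: the difference between the separate, relaxed molecules of the two sides, with the left-hand side subtracted; a difference of 1.0 kcal/mol or less is too close to call; above that, the lower reaction energy is the more negative or less positive one.

The 3,5-difluorophenyl member's reaction energy at M06-2X/def2-TZVP amounts to 14.5 kcal/mol, the bromo member's to 12.5 kcal/mol; the bromo member's reaction energy is the lower of the two, by 2.0 kcal/mol.

At ωB97M-V/def2-TZVP the reaction energy of the 3,5-difluorophenyl member is 15.7 kcal/mol and that of the bromo member 13.7 kcal/mol: a difference of 2.0 kcal/mol, and the bromo member lies lower.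

On paper, the bromo member's reaction forwards and the 3,5-difluorophenyl member's backwards add up to an exchange, whose energy is the bromo member's reaction energy less the 3,5-difluorophenyl member's.

On going from M06-2X/def2-TZVP to ωB97M-V/def2-TZVP the reaction energy of the 3,5-difluorophenyl member shifts by +1.2 kcal/mol, the one of the bromo member by +1.2 kcal/mol: the difference stays at -2.0 kcal/mol, the same to the tenth.

For this class the count runs over 438 pairs, which draw on 294 reactions: the median shift of a reaction energy is 0.9 kcal/mol in size, the median change of a difference 0.2 kcal/mol; eight in ten differences change by 0.5 kcal/mol or less; ranking is possible at M06-2X/def2-TZVP for 333 pairs: at ωB97M-V/def2-TZVP the ranking comes out the same in 314, opposite in none, too close to call in 19; this pair was itself counted for the class.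

In the case of one more pair from this class, take the difference as it stands at M06-2X/def2-TZVP and use that value at ωB97M-V/def2-TZVP: eight pairs out of ten stay within 0.5 kcal/mol; of the 333 ranked pairs the ranking survives in 314; one reaction energy alone shifts by 0.9 kcal/mol in the median, at least double the 0.2 kcal/mol of a difference; the 0.5 kcal/mol reflects how the differences scatter, not how accurate either level is.

The rule holds exactly here: the difference is the same to the tenth at both settings; the ranking is the same both times: the bromo member lies lower at M06-2X/def2-TZVP and at ωB97M-V/def2-TZVP.

How often such an estimate holds was counted on some computed cases of the class; for further cases it may hold less often.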